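Start at the reactant end of the path, where no bond has begun to change and the whole system is still one open chain. The step as drawn is `C/[C:3]([CH:4]=[CH2:2])=[CH:6]\COC/[CH:7]=[CH:1]/C(F)(F)F>>C[C:3]1=[CH:4][CH2:2][C@H:1](C(F)(F)F)[C@H:7]2COC[C@H:6]12`. The step drawn here, read from left to right, is an intramolecular Diels-Alder reaction.

Read along the reactant from its methylene end. C2 is a terminal carbon with two hydrogens, double-bonded to C4, which carries one hydrogen. C4 is joined by a single bond to C3, and C3 is double-bonded to C6. These four carbons, C2, C4, C3 and C6, make up the diene. C3 bears a methyl group. C6 bears one hydrogen and a methylene group, and from that methylene the chain runs through an oxygen atom and a further methylene group to C7. C7 carries one hydrogen and is double-bonded to C1, which carries one hydrogen and the trifluoromethyl group. So C7 and C1 are the dienophile, and the link of three atoms between C6 and C7 keeps it in the same molecule as the diene.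

Two bonds form. C2-C1 forms between the methylene end of the diene and the carbon that bears the trifluoromethyl group. C6-C7 forms between the two carbons that carry the methylene groups of the link. C4-C3 rises to a double bond. C2-C4 drops to a single bond, C3-C6 drops to a single bond, and C1-C7 drops to a single bond. No bond breaks outright.

Of the four atoms that take part in the new bonds, C2 carries two hydrogens, C1 the trifluoromethyl group, and C6 and C7 one methylene of the link each. The methyl group stands next to C6, on C3, an inner carbon of the diene.

The product is a bicycle: a six-membered carbon ring that holds one double bond, fused to a five-membered ring that holds the oxygen. In it the trifluoromethyl group stands on C1, next to the ring-fusion carbon C7, and the methyl group stands on C3, next to the ring-fusion carbon C6. C2 is now a ring methylene between C1 and C4.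

How far a bond has come means the share that it has made of its change in Wiberg bond order between the path's two ends; energies are electronic, at B3LYP-D3(BJ)/def2-SVP, in the gas phase, counted from the minimum at the reactant end of the path. 17.6 kcal/mol is the barrier, -40.1 kcal/mol the reaction energy. The saddle point has C2-C1 at 2.38 Å (bond order 0.30) and C6-C7 at 2.17 Å (bond order 0.35). At the saddle point the two forming bonds have come 32% of their way on the mean; its class, 166 steps computed alike, has a median of 35%, with eight of ten from 33% to 38%: this step lies at the lower edge of that span, within a point of its end. Up to a reaction energy of -36.3 kcal/mol, their median, these steps make up the more downhill half, with saddle points at a median of 34%; the other half at 37%: in this class the bonds have come less far at the saddle points of the more downhill steps; this step is of the more downhill half. Beside two other classes computed alike, from the most downhill on, each with its median reaction energy and the median of how far the bonds have come at its saddle points: this step's class, 166 steps: -36.3 kcal/mol, 35%; a cycloreversion of a primary ozonide to a carbonyl oxide and a carbonyl compound, 32 steps: -10.1 kcal/mol, 54%; a [2+2] cycloreversion of a beta-lactone to a ketene and a carbonyl compound, 143 steps: +25.4 kcal/mol, 62%. On a next step of this step's class allow for 3 points to either side of the class's median: eight of ten or more of its steps lie within that; less far the more downhill that next step is.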